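`Clc1ccc([N:9]=[N+:3]=[N-:1])cc1.C/[CH:5]=[CH:7]/C=O`

Crotonaldehyde, `C/[CH:5]=[CH:7]/C=O`, carries a methyl group on C5 and an aldehyde group on C7, the two ends of its carbon-carbon double bond. Each azide adds across that bond: N9-C7 forms, N1-C5 forms, and a ring of five atoms closes through N9, N3, N1, C5 and C7. The two reactions differ in one group only, the one on N9: the 4-chlorophenyl group in `[N-:1]=[N+:3]=[N:9]c1ccc(Cl)cc1` and the trimethylsilyl group in `C[Si](C)(C)[N:9]=[N+:3]=[N-:1]`. That group sits directly on an atom that gains a bond, with N3 between it and N1 at the far end of the azide.

From the structures one would expect the barrier to depend mainly on how well N1 can pass electron density into the empty orbital of the aldehyde partner. The forecaster reasoned that conjugation with the aryl ring would spread density away from the azide. The para chlorine should pull on that density as well. The silicon group should push density through the azide toward N1. The forecaster concluded that the trimethylsilyl member would have the lower barrier and guessed a gap of definite size.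

Unless something else is named, an energy here is an electronic energy at ωB97M-V/def2-TZVP on geometries from B3LYP-D3(BJ)/def2-SVP in the gas phase, and a barrier is counted from the separated molecules. On the order of the two barriers, the blind forecast that the trimethylsilyl member would have the lower barrier does not hold: the barrier in electronic energy above the separated molecules at ωB97M-V/def2-TZVP//B3LYP-D3(BJ)/def2-SVP in the gas phase for the 4-chlorophenyl member, 19.4 kcal/mol, is lower than that for the trimethylsilyl member, 21.0 kcal/mol. The blind forecast of 2.5 kcal/mol for the gap by which the trimethylsilyl member would lie below the other, both barriers taken in electronic energy above the separated molecules at ωB97M-V/def2-TZVP//B3LYP-D3(BJ)/def2-SVP in the gas phase, came out 4.1 kcal/mol too large. In the calculation, the barrier in electronic energy above the separated molecules at ωB97M-V/def2-TZVP//B3LYP-D3(BJ)/def2-SVP in the gas phase of the 4-chlorophenyl member lies 1.6 kcal/mol below that of the trimethylsilyl member. The barrier in electronic energy above the separated molecules at B3LYP-D3(BJ)/def2-SVP in the gas phase for the 4-chlorophenyl member, 12.8 kcal/mol, is lower than that for the trimethylsilyl member, 14.1 kcal/mol.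

Each transition state comes next, with its two forming bonds, N9-C7 and N1-C5. The bond orders are of Wiberg's kind, in the IAO basis and the charges are IAO charges, at B3LYP-D3(BJ)/def2-SVP. The two members are about the same in the share of its change in bond order that N9-C7 has made, the share of its change in bond order that N1-C5 has made, the charge on C7 and the charge on C5, all at the transition state. The varied group stands on N9. The charge on that atom comes next. The charge on N9 at the transition state of the 4-chlorophenyl member, -0.15 e, is more positive than that at the transition state of the trimethylsilyl member, -0.40 e. N1 lies at the other end of the azide, two bonds away from N9. The charge on N1 at the transition state of the trimethylsilyl member, -0.21 e, is more negative than that at the transition state of the 4-chlorophenyl member, -0.16 e.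

The products are `C[C@H:5]1[N:1]=[N:3][N:9](c2ccc(Cl)cc2)[C@@H:7]1C=O` and `C[C@@H:5]1[N:1]=[N:3][N:9]([Si](C)(C)C)[C@H:7]1C=O`, each with a double bond between N1 and N3. Between the two ends of the step, the reaction energy in electronic energy between the separate, relaxed molecules of the two sides at ωB97M-V/def2-TZVP//B3LYP-D3(BJ)/def2-SVP in the gas phase for the trimethylsilyl member, -20.7 kcal/mol, is higher than that for the 4-chlorophenyl member, -26.9 kcal/mol.

Does the charge on N1 at the transition state go along with the barrier here?

In this pair the lower barrier in electronic energy above the separated molecules at ωB97M-V/def2-TZVP//B3LYP-D3(BJ)/def2-SVP in the gas phase goes with the less negative charge on N1 at the transition state.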